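`[CH3:4][OH:7].CC(C)/[CH:5]=[N:2]/C`

Four bonds to hydrogen are at stake, H4-C4, O7-H7, H4-C5 and H7-N2, and with them the links C4-O7 and C5-N2 between heavy atoms, in `[CH3:4][OH:7].CC(C)/[CH:5]=[N:2]/C>>[CH2:4]=[O:7].CC(C)[CH2:5][NH:2]C`. As drawn, from left to right, this step is an uncatalysed transfer of two hydrogens from an alcohol to an imine.

Which molecule brings which atoms? The alcohol is methanol, `[CH3:4][OH:7]`. Its carbon C4 bears H4 and two further hydrogens and is singly bonded to O7, and O7 carries H7. The imine is `C/[N:2]=[CH:5]/C(C)C`. Its carbon C5 is double-bonded to N2 and carries one hydrogen and an isopropyl group. N2 carries a methyl group and, as drawn, no hydrogen.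

What does the alcohol give up? H4-C4 breaks, and O7-H7 breaks. The two hydrogens come from neighbouring atoms of the one molecule, H4 from carbon and H7 from oxygen. Between those two atoms, C4-O7 rises to a double bond.

Where do the two hydrogens end up? H4-C5 forms, and H7-N2 forms. The hydrogen taken from carbon arrives on carbon, and the hydrogen taken from oxygen arrives on nitrogen. Between the two receiving atoms, C5-N2 drops to a single bond.

What is new in the products? One product is formaldehyde, `[CH2:4]=[O:7]`, in which O7 bears no hydrogen and is double-bonded to C4. The other is the secondary amine `C[NH:2][CH2:5]C(C)C`, in which C5 has become a methylene carbon bearing the former H4 and N2 now bears the former H7. The isopropyl group and the methyl group on N2 keep all their bonds.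

Barriers from the separated molecules, in electronic energy, in the gas phase, on geometries optimised at B3LYP-D3(BJ)/def2-SVP. At B3LYP/def2-SVP this step's barrier is 25.2 kcal/mol, at B3LYP-D3(BJ)/def2-SVP 19.3 kcal/mol: a move by -5.9 kcal/mol. Its class, 76 steps computed alike, has a median of -6.5 kcal/mol for that change, with eight of ten from -7.9 kcal/mol to -5.5 kcal/mol: this step lies inside that span. What to allow for on a next step of this class computed alike: 1.4 kcal/mol around the barrier at B3LYP/def2-SVP with the class's median added, as in eight of ten or more of these steps. For this step the sum is 18.7 kcal/mol and the barrier at B3LYP-D3(BJ)/def2-SVP 19.3 kcal/mol: 0.6 kcal/mol apart, within the allowance; with nothing added the two barriers lie 5.9 kcal/mol apart; this step is one of the 76 steps counted. B3LYP-D3(BJ)/def2-SVP puts this step's barrier too low: on the same geometries ωB97M-V/def2-TZVP gives 29.5 kcal/mol.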